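The forecaster thought first of an alkyl group changing places inside a small ring of atoms. Is that what the drawings show? The reactants are `[H]/[N:6]=[C:2](\C)N` and `C[CH2:4][CH:5]=O`, and the product is the one molecule `C[C@:2](N)([NH:6][CH:5]=O)[CH2:4]C`. Between these pictures C4-C2 forms, C5-N6 forms and C4-C5 breaks. In the reactant C2-N6 is drawn double and in the product single, so C2-N6 drops to a single bond. The four reacting atoms C2, C4, C5 and N6 make a ring of four at the saddle point.

What would somebody without a computer make of that ring? The forecaster reasoned that a four-centre exchange of a carbon-carbon bond has no polar leaving group and no six-electron cyclic help. It reasoned that the migrating primary carbon has nothing with which to spread charge. In the forecaster's view C2 should be a poor acceptor for an incoming alkyl group, since it was thought to be enriched by its two nitrogens. The forecaster reasoned that the only help would come from the attack of N6 on C5 and from the amide conjugation of the product. The forecaster therefore expected a barrier well above those of ordinary carbonyl additions. On geometry, the forecaster expected a strongly stretched C4-C5 and a still long C4-C2, since both changes should go along with the closure of C5-N6. The forecaster judged bond making and bond breaking to be roughly balanced, and it concluded that the transition state would be central.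

What has to be known to test this? The distances in the ring come up to begin with. The calculation gives lengths of 2.39 Å for C4-C2 and 1.53 Å for C5-N6 and 2.00 Å for C4-C5 at the transition state.

Distances alone do not say how much of each bond is there, and for that a definition is needed: by bond order is meant the Wiberg bond order in the IAO basis, by charge the IAO charge, at B3LYP-D3(BJ)/def2-SVP on the data set's geometries. With that settled, the calculation gives C4-C2 with a bond order of 0.24 at the transition state, C5-N6 with a bond order of 0.82 and C4-C5 with a bond order of 0.49. The former double bond appears as C2-N6 with a bond order of 1.09. How far has each bond come as a share of its own change? By the calculation, C4-C2 stands at 25% of its change in bond order, C5-N6 stands at 66% of its change in bond order, and C4-C5 stands at 51% of its change in bond order. On the two forming bonds: C5-N6 is further along than C4-C2 at the transition state. For the ring as a whole, the calculation finds that the three forming and breaking bonds have made 47% of their change in bond order on average at the transition state.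

Where does the charge sit in the ring? The calculation puts -0.37 e on C4 and 0.34 e on C2, the two carbons that are to be joined. It puts 0.27 e on C5 and -0.47 e on N6.

How high is the saddle point? A convention must come before any energy: what follows is electronic energy at B3LYP-D3/TZVP in the gas phase wherever nothing else is named, with each barrier counted from the separate reactants, each as the data set optimised it on its own. The energies are the RGD1 data set's own, at B3LYP-D3/TZVP; the set assigned the saddle point to this reaction with a trained classifier and reports no path followed from it at a DFT level; bond orders and charges are ours, at B3LYP-D3(BJ)/def2-SVP on the data set's geometries. The calculation gives a 58.4 kcal/mol barrier in electronic energy at B3LYP-D3/TZVP in the gas phase (above the separate reactants, each as the data set optimised it on its own). And where does the product stand? The calculation gives a reaction energy of -20.3 kcal/mol in electronic energy at B3LYP-D3/TZVP in the gas phase (between the molecules of the two sides, each as the data set optimised it on its own). For the way back it gives a 78.7 kcal/mol reverse barrier in electronic energy at B3LYP-D3/TZVP in the gas phase (above the product as the data set optimised it on its own).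

Now the guesses, one at a time. On the height: the blind forecast of 55.0 kcal/mol for the barrier in electronic energy at B3LYP-D3/TZVP in the gas phase (above the separate reactants, each as the data set optimised it on its own) came out 3.4 kcal/mol too low. On the forming carbon-carbon bond: the blind forecast of 2.20 Å for C4-C2 at the transition state came out 0.19 Å too short. On the breaking one: the forecast of 2.10 Å for C4-C5 came out 0.10 Å too long, which counts as a hit. On the look of the saddle point: the blind forecast that the transition state would be central holds: the saddle point is central.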